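I begin with the bonds in `COC(=O)[N:9]=[N+:6]=[N-:7].C[C:2](C1CCC1)=[CH2:5]>>COC(=O)[N:9]1[N:6]=[N:7][C@:2](C)(C2CCC2)[CH2:5]1`: N9-C5 forms, and N7-C2 forms. C5-C2 drops to a single bond. N9-N6 drops to a single bond. Those are the changes I can read off the drawing.

Now the groups. N9 carries the ester group. C5 is the methylene end of the alkene. C2 carries a methyl group and a cyclobutyl ring of four carbons. N9, N6, N7, C2 and C5 close into a new ring of five atoms. C2 ends up with four different substituents. The step drawn here, read from left to right, is a 1,3-dipolar cycloaddition of an azide to an alkene.

So I know what changes. Now I need to know what it costs, and that word is slippery. One saddle point can be quoted as several numbers. How high is it? Counted from what? How far does the number move when I change the zero? How far does it move when I change the method on the same geometries?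

I fix the convention now: unless something else is named, barriers are counted from the separated molecules and given in electronic energy, in the gas phase, at ωB97M-V/def2-TZVP//B3LYP-D3(BJ)/def2-SVP. The step has a barrier of 21.8 kcal/mol in electronic energy above the separated molecules at ωB97M-V/def2-TZVP//B3LYP-D3(BJ)/def2-SVP in the gas phase. That is my reference. I commit to it and vary one thing at a time.

I start with the zero. The two partners can be counted apart, or from the complex they form. That complex gives the same saddle point a barrier of 26.8 kcal/mol in electronic energy above the complex of the two partners at ωB97M-V/def2-TZVP//B3LYP-D3(BJ)/def2-SVP in the gas phase. How far apart do the two zeros lie at the level that made the geometries? Counted from the complex of the two partners the barrier in electronic energy at B3LYP-D3(BJ)/def2-SVP in the gas phase is 7.3 kcal/mol higher than counted from the separated molecules. The depth of the complex is no sharp number here: in a double-zeta basis close partners borrow each other's basis functions, and that lowers both the complex and the transition state by a few kcal/mol against the separated molecules.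

I leave the zero there and turn to the method. The structures stay put: one saddle point, one minimum on each side. Only the energy evaluation changes. Level after level on the same structures (the saddle point and the minima on both sides, from B3LYP-D3(BJ)/def2-SVP), the barrier in electronic energy above the separated molecules in the gas phase reads 14.1 kcal/mol at B3LYP-D3(BJ)/def2-SVP, 20.3 kcal/mol at ωB97X-D/6-311+G(d,p), 23.5 kcal/mol at ωB97X-D/def2-TZVP and 21.8 kcal/mol at ωB97M-V/def2-TZVP. I take each shift against the level that made the geometry. In electronic energy in the gas phase, the change from B3LYP-D3(BJ)/def2-SVP to ωB97X-D/6-311+G(d,p)//B3LYP-D3(BJ)/def2-SVP raises the barrier, counted from the separated molecules, by 6.2 kcal/mol. Then, in electronic energy in the gas phase, the change from B3LYP-D3(BJ)/def2-SVP to ωB97X-D/def2-TZVP//B3LYP-D3(BJ)/def2-SVP raises the barrier, counted from the separated molecules, by 9.4 kcal/mol.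

Last comes the surrounding medium. At B3LYP-D3(BJ)/def2-SVP, in electronic energy, a conductor-like polarizable continuum model of acetonitrile in place of the gas phase moves the barrier, counted from the separated molecules, by 0.6 kcal/mol: the two values count as about the same. With the other model, at B3LYP-D3(BJ)/def2-SVP, in electronic energy, the SMD (solvation model based on density) continuum model of acetonitrile in place of the gas phase moves the barrier, counted from the separated molecules, by 0.9 kcal/mol: the two values count as about the same. I change the continuum again: at B3LYP-D3(BJ)/def2-SVP, in electronic energy, a conductor-like polarizable continuum model of toluene in place of the gas phase moves the barrier, counted from the separated molecules, by 0.4 kcal/mol: the two values count as about the same. And once more: at B3LYP-D3(BJ)/def2-SVP, in electronic energy, the SMD (solvation model based on density) continuum model of toluene in place of the gas phase lowers the barrier, counted from the separated molecules, by 1.1 kcal/mol.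

Where does the step lead? The product is `COC(=O)N1C[C@@](C)(C2CCC2)N=N1`. I note a reaction energy that comes to -22.7 kcal/mol in electronic energy between the minima at the two ends of the path at B3LYP-D3(BJ)/def2-SVP in the gas phase. The step shows a reaction energy that comes to -26.8 kcal/mol in electronic energy between the minima at the two ends of the path at ωB97M-V/def2-TZVP//B3LYP-D3(BJ)/def2-SVP in the gas phase.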